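The problem concerns the rearrangement `N=[C:1]=[CH:2][CH:8]1O[CH2:4]1>>[H]/N=[C:1]1\[CH:2]=[CH:8]O[CH2:4]1`, in which a three-membered ring bearing a cumulated side chain is set against a five-membered ring as product. How high is the barrier of this step, and what are the lengths of the breaking bond C4-C8 and of the forming bond C4-C1 at the transition state? On the convention of the answer: energies are given in electronic energy at B3LYP-D3/TZVP in the gas phase, unless something else is named, and a barrier is counted from the reactant as the data set optimised it on its own. The saddle point and the energies, at B3LYP-D3/TZVP, come from the RGD1 data set, which assigned the saddle point to this reaction with a trained classifier and reports no path followed from it at a DFT level; ours, on the data set's geometries, are the bond orders and charges, at B3LYP-D3(BJ)/def2-SVP. The data set lists this step in the opposite direction: the side told here as the reactant is the one that it lists as the product, and the barrier told here is counted from the data set's own energies of the saddle point and of that side.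

The solution begins with the drawn structures. In the reactant `N=[C:1]=[CH:2][CH:8]1[CH2:4]O1` the carbon C8 belongs to a ring of three atoms, with the ring oxygen and the methylene carbon C4 as its partners. Outside the ring C8 carries C2, which is drawn with a double bond to C1, and C1 in turn is drawn with a double bond to the terminal nitrogen. In the product `[H]/N=[C:1]1\[CH:2]=[CH:8]O[CH2:4]1` the oxygen has both of its carbon neighbours as in the reactant, C8 and C4, but these two carbons are no longer bonded to each other. C4 is now attached to C1, so a ring of five atoms closes: C1, C2, C8, the oxygen and C4. Two changes in the bonding framework are therefore required. C4-C8 breaks. C4-C1 forms. The drawn double bonds are placed differently as well. C1-C2 drops to a single bond. C8-C2 rises to a double bond. The double bond from C1 to nitrogen is drawn on both sides.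

The methylene carbon C4 thus exchanges one end of a chain of three carbons for the other, and the reacting atoms C4, C8, C2 and C1 form a ring of four atoms at the transition state. Three questions remain that the drawings leave open. How far apart are the atoms of the two changing bonds at the saddle point? Which of these two bonds has come further there? What does the step cost in energy, and what does it return?

On the geometry, the calculation gives lengths of 1.92 Å for C4-C8 and 2.39 Å for C4-C1 at the transition state.

For the second question a definition is needed: charges are IAO charges and bond orders are Wiberg bond orders in the IAO basis, at B3LYP-D3(BJ)/def2-SVP on the data set's geometries. On that basis the calculation gives a C4-C8 bond order of 0.53 at the transition state and a C4-C1 bond order of 0.24. Expressed as shares, C4-C8 has made 46% of its change in bond order, and C4-C1 has made 23% of its change in bond order. At the transition state, C4-C8 is further along than C4-C1. The two bonds of the chain show, in the calculation, a C1-C2 bond order of 1.54 at the transition state and a C8-C2 bond order of 1.25. As to the position of the saddle point between the two sides, the two forming and breaking bonds have made 34% of their change in bond order on average, and the transition state is early.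

How is charge distributed over the migrating carbon and its two partners? The calculation gives C4 with a charge of -0.19 e at the transition state, C1 with a charge of 0.21 e and C8 with a charge of 0.12 e.

On the energy, the calculation gives a barrier in electronic energy at B3LYP-D3/TZVP in the gas phase (above the reactant as the data set optimised it on its own) that comes to 51.9 kcal/mol. For the balance between the two rings it gives a reaction energy in electronic energy at B3LYP-D3/TZVP in the gas phase (between the molecules of the two sides, each as the data set optimised it on its own) that comes to -35.8 kcal/mol. The back reaction, from the five-membered ring, meets in the calculation a reverse barrier of 87.7 kcal/mol in electronic energy at B3LYP-D3/TZVP in the gas phase (above the product as the data set optimised it on its own).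

In short: a barrier of 51.9 kcal/mol in electronic energy at B3LYP-D3/TZVP in the gas phase (above the reactant as the data set optimised it on its own); C4-C8 at 1.92 Å and C4-C1 at 2.39 Å at the transition state.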